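`COC(=O)[C@H]1[C@H](c2ccco2)[C@H:5]2[CH:8]=[CH:9][C@@H:7]1[C:1](=O)[O:2]2`

Note to self: the bonds to track are C7-C1 and C5-O2, in the reaction as drawn: `COC(=O)[C@H]1[C@H](c2ccco2)[C@H:5]2[CH:8]=[CH:9][C@@H:7]1[C:1](=O)[O:2]2>>O=[C:1]=[O:2].COC(=O)[C@H]1[C@H](c2ccco2)[CH:5]=[CH:8][CH:9]=[CH:7]1`. The step drawn here, read from left to right, is a retro-Diels-Alder loss of carbon dioxide from the bicyclic adduct of a 2-pyrone and an alkene.

Start with the reactant, `COC(=O)[C@H]1[C@H](c2ccco2)[C@H:5]2[CH:8]=[CH:9][C@@H:7]1[C:1](=O)[O:2]2`. Its six-membered carbocycle holds C5, C8, C9, C7 and two unlabelled carbons, and the one double bond of that ring joins C8 and C9. A bridge of two atoms, C1 and O2, links C7 to C5. C1 is a carbonyl carbon bonded to C7, and O2 joins C1 to C5. C5 carries one hydrogen, O2, C8 and an unlabelled ring carbon; that neighbour bears a furan ring, attached through the furan carbon next to the furan oxygen. C7 carries one hydrogen, C1, C9 and the other unlabelled ring carbon, which bears a methyl ester group.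

The products are `O=[C:1]=[O:2]` and `COC(=O)[C@@H]1[CH:7]=[CH:9][CH:8]=[CH:5][C@H]1c1ccco1`. Two bonds break, C7-C1 and C5-O2, and no new bond appears between atoms that were apart. C1 and O2 leave with the carbonyl oxygen as one molecule, in which O2-C1 rises to a double bond. In the carbocycle, C9-C8 drops to a single bond, while C7-C9 and C8-C5 each rise to a double bond. That makes the ring a cyclohexadiene, with C5, C8, C9 and C7 as its diene carbons.

The barriers told here are electronic energies, all at B3LYP-D3(BJ)/def2-SVP; barriers are heights above the reactant at its lowest located minimum; the geometries are those optimised in the gas phase, and a solvent model enters by single-point energies on them. This step has a barrier of 29.8 kcal/mol in a conductor-like polarizable continuum model of acetonitrile and one of 30.2 kcal/mol in the SMD (solvation model based on density) continuum model of acetonitrile, and the shift is +0.4 kcal/mol. With 400 steps of this class counted, the median of the shifts is +0.3 kcal/mol, and +0.1 kcal/mol to +0.4 kcal/mol is the span of eight in ten; this step belongs to those counted and lies at the upper edge of that span. If a further step of this class is in question, the barrier in the SMD model of acetonitrile is estimated as the one in the conductor-like model of acetonitrile plus 0.3 kcal/mol; that estimate has a margin of 0.2 kcal/mol (so far does the span reach from its median); no error of a continuum model is in that margin, only the spread of the shift; with 0.2 kcal/mol of margin on 0.3 kcal/mol, eight cases of ten share the sign of the shift, while its size runs from +0.1 kcal/mol to +0.4 kcal/mol. On the present step 29.8 kcal/mol plus 0.3 kcal/mol comes out at 30.1 kcal/mol, beside 30.2 kcal/mol computed in the SMD model of acetonitrile, a distance of 0.1 kcal/mol, inside the margin; with nothing added the gap would be 0.4 kcal/mol. On the same geometries the more reliable ωB97M-V/def2-TZVP puts this step's gas-phase barrier 7.5 kcal/mol higher than B3LYP-D3(BJ)/def2-SVP does.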